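Looking at `C[N@H+:7](c1ccccc1)[BH3-:3].O=[C:8]=[O:4]>>C[N:7](c1ccccc1)[BH2:3].O=[CH:8][OH:4]` on our board, the forecaster reasoned that B3 would deliver H3 to C8 as a hydride and that N7 would hand H7 to O4 as a proton. As drawn, from left to right, this step is a transfer of two hydrogens from an amine borane to carbon dioxide. Partner A is `[BH3-:3][N@H+:7](C)c1ccccc1`, which bears H3, B3, N7 and H7, and partner B is `O=[C:8]=[O:4]`, which bears O4 and C8.

Let us read the drawing slowly before anything else. In partner A, N7 carries a methyl group, a phenyl ring, H7 and the boron; B3 carries H3 and two further hydrogens. In partner B, C8 is doubly bonded to O4 and to a second oxygen. Across the arrow, H7-O4 and H3-C8 form, H7-N7 and B3-H3 break, and C8-O4 drops to a single bond. On the right, N7 keeps its methyl group and its phenyl ring and stays joined to B3, which now holds two hydrogens.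

How high is the climb, and how do the bonds stand at its top? The forecaster reasoned that the phenyl ring would draw density from N7 and that H7 would then be easier to deliver. It reasoned that the same pull would leave the hydrogens on B3 less hydridic, and that this would slow the transfer to carbon. The forecaster assumed that the methyl group would offset this mildly. Partner B should be a weak electrophile at C8 until it bends, and that bending should cost energy at the transition state. The arriving H7 was thought to ease that cost by polarising the carbonyl. From these effects the forecaster inferred one figure for the barrier above the complex of the two partners.

The forecaster reasoned that H3 would stand roughly midway between B3 and C8. It reasoned that the transfer of H7 would lag slightly and that H7 would stay closer to N7. The forecaster expected both new bonds to be partly formed and both old ones partly broken, and it expected the transition state to sit centrally along the path.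

Now we turn to the calculation. The level is ωB97M-V/def2-TZVP//B3LYP-D3(BJ)/def2-SVP in the gas phase, the energies are given in electronic energy and a barrier is counted from the complex of the two partners, unless something else is named. It locates a saddle point with a single imaginary frequency of 1113i cm-1, and the path runs in one stage.

We begin with the hydrogen travelling from boron to carbon, and we take an H3-C8 distance of 1.12 Å at the product end of the path as the yardstick for an H3-C8 distance of 1.24 Å at the transition state. The forecast of 1.45 Å for H3-C8 proved 0.21 Å too long. On the oxygen side we compare an H7-O4 distance of 0.97 Å at the product end of the path with an H7-O4 distance of 1.25 Å at the transition state. The forecast of 1.35 Å for H7-O4 proved 0.10 Å too long, which counts as a hit.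

The old bonds are still there to inspect. B3-H3 starts from a B3-H3 distance of 1.23 Å at the reactant end of the path and stands at a B3-H3 distance of 1.54 Å at the transition state. H7-N7 starts from an H7-N7 distance of 1.02 Å at the reactant end of the path and stands at an H7-N7 distance of 1.24 Å at the transition state.

How far has each bond come? By bond order is meant the Wiberg bond order in the IAO basis, by charge the IAO charge, at B3LYP-D3(BJ)/def2-SVP. The bond order of H3-C8 at the transition state, 0.60, is larger than that of H7-O4, 0.40, and the bond order of H7-N7 at the transition state, 0.46, is larger than that of B3-H3, 0.32. The saddle point also carries C8-O4 with a bond order of 1.37 at the transition state and B3-N7 with a bond order of 0.95. H3-C8 stands at 67% of its change in bond order, and B3-H3 stands at 67% of its change in bond order. On the other hydrogen, H7-O4 stands at 47% of its change in bond order, and H7-N7 stands at 47% of its change in bond order. On average the four forming and breaking bonds stand at 57% of their change in bond order, and the structure has a synchronicity of 0.89 at the transition state. The blind forecast that the transition state would be central holds: the saddle point is central.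

What does the motion at the saddle point look like? H7-O4 makes up 45% of the stretching of the four forming and breaking bonds in the imaginary mode, and H7-N7 makes up 45% of the stretching of the four forming and breaking bonds in the imaginary mode. H3-C8 makes up 5% of the stretching of the four forming and breaking bonds in the imaginary mode, and B3-H3 makes up 5% of the stretching of the four forming and breaking bonds in the imaginary mode.

Where does the charge go? Partner A has given up 0.38 e of charge at the transition state, and partner B has taken up 0.38 e of charge at the transition state. On boron we compare B3 with a charge of -0.35 e at the reactant end of the path with B3 with a charge of -0.08 e at the transition state. On carbon we compare C8 with a charge of 0.70 e at the reactant end of the path with C8 with a charge of 0.50 e at the transition state. On the frontier orbitals, the gap from the HOMO of partner B to the LUMO of partner A at B3LYP-D3(BJ)/def2-SVP, 9.4 eV, is larger than the gap from the HOMO of partner A to the LUMO of partner B at B3LYP-D3(BJ)/def2-SVP, 7.9 eV.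

Now the price of reaching this geometry. The electronic distortion energy of partner A at B3LYP-D3(BJ)/def2-SVP in the gas phase, 44.6 kcal/mol, is larger than that of partner B, 41.1 kcal/mol. Against that stands an electronic interaction energy of -70.5 kcal/mol between the two distorted partners at the transition state at B3LYP-D3(BJ)/def2-SVP in the gas phase. The overall step comes with a 2.6 kcal/mol reaction energy at ωB97M-V/def2-TZVP//B3LYP-D3(BJ)/def2-SVP in the gas phase, in electronic energy, between the minima at the two ends of the path.

And the height of the climb? Level after level on the same structures (the saddle point and the minima on both sides, from B3LYP-D3(BJ)/def2-SVP), the barrier in electronic energy above the complex of the two partners in the gas phase reads 22.9 kcal/mol at B3LYP-D3(BJ)/def2-SVP, 25.1 kcal/mol at B3LYP-D3(BJ)/def2-TZVP, 27.1 kcal/mol at M06-2X/def2-TZVP, 20.9 kcal/mol at PBE0-D3(BJ)/def2-SVP and 28.6 kcal/mol at ωB97M-V/def2-TZVP. The blind forecast of 27.0 kcal/mol for the barrier in electronic energy above the complex of the two partners at ωB97M-V/def2-TZVP//B3LYP-D3(BJ)/def2-SVP in the gas phase proved 1.6 kcal/mol too low, which counts as a hit.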